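Follow the step below along its path, from the bonds that change to the height of its barrier.

The reaction as drawn is `C[C:9]#[N+:4][CH2-:2].c1cncc([C:3]#[CH:7])c1>>C[C:9]1=[N:4][CH2:2][C:3](c2cccnc2)=[CH:7]1`. The first partner is `C[C:9]#[N+:4][CH2-:2]`. Its chain runs from a methyl group through C9 to N4 and on to C2. C9 carries that methyl group and no hydrogen; it is joined to N4 by a triple bond. N4 bears a formal positive charge and has no substituent beyond C9 and C2. C2 is a methylene end with a formal negative charge. The second partner is `c1cncc([C:3]#[CH:7])c1`. C3 and C7 are the two carbons of the alkyne. C3 carries a pyridine ring, attached at the ring carbon two atoms away from the ring nitrogen, and C7 carries a single hydrogen.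

As drawn, from left to right, this step is a 1,3-dipolar cycloaddition of a nitrile ylide to an alkyne.

The product as drawn is `C[C:9]1=[N:4][CH2:2][C:3](c2cccnc2)=[CH:7]1`. It holds a five-membered ring with one nitrogen and four carbons. Reading the labels across the arrow, C9-C7 forms and C2-C3 forms. Both are new single bonds in the ring. C7-C3, a triple bond on the left, drops to a double bond on the right, and so does C9-N4. In the ring, the carbon with the methyl group now stands next to the alkyne carbon with the hydrogen, and the methylene carbon stands next to the carbon with the pyridine ring.

The path can now be followed from the reactant end. Unless something else is named, barriers are counted from the complex of the two partners and given in electronic energy, in the gas phase, at B3LYP-D3(BJ)/def2-SVP. The bond orders are of Wiberg's kind, in the IAO basis and the charges are IAO charges.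

Where does the transition state lie? 27% of the stretch of the path in which the bonds change lies before the transition state. The atoms to look at are C9 with C7 and C2 with C3. 27% of the way along the stretch of the path in which the bonds change, the electronic energy at B3LYP-D3(BJ)/def2-SVP in the gas phase lies 8.6 kcal/mol above the complex of the two partners; C9-C7 measures 2.34 Å (bond order 0.24), C2-C3 measures 2.68 Å (0.15).

How high is the barrier? The calculation puts the climb at a barrier of 8.6 kcal/mol at B3LYP-D3(BJ)/def2-SVP in the gas phase, in electronic energy, above the complex of the two partners. Beside it stands a barrier of 11.4 kcal/mol at ωB97M-V/def2-TZVP//B3LYP-D3(BJ)/def2-SVP in the gas phase, in electronic energy, above the complex of the two partners.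

Is the transition state early or late? At the transition state the two forming bonds stand, on average, at 17% of their change in bond order; under 40% counts as early and over 60% as late, so it is early; the per cent of the stretch measures something else, the place on the way. Along the path the bonds change in one stage.

Further on, the bonds to look at are again C9-C7 and C2-C3. 97% of the way along the stretch of the path in which the bonds change, the electronic energy at B3LYP-D3(BJ)/def2-SVP in the gas phase lies 67.2 kcal/mol below the complex of the two partners; C9-C7 measures 1.58 Å (bond order 1.03), C2-C3 measures 1.64 Å (0.93).

Here the point at 97% of that stretch is not the path's end: its energy stands 22.3 kcal/mol above the minimum at the product end of the path. The step comes out with a reaction energy of -89.5 kcal/mol at B3LYP-D3(BJ)/def2-SVP in the gas phase, in electronic energy, between the minima at the two ends of the path.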